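In `Clc1cccc([N:2]=[N+:5]=[N-:1])c1.C[C:7]([N+](=O)[O-])=[CH2:6]>>C[C@:7]1([N+](=O)[O-])[N:2](c2cccc(Cl)c2)[N:5]=[N:1][CH2:6]1`, a phenyl ring sits on N2, at one end of the azide chain N2, N5, N1, and that ring carries chlorine meta to N2. N1, at the other end of the chain, bears no substituent. The azide is drawn with a formal positive charge on the central atom N5 and a formal negative charge on N1. The second molecule is an alkene whose carbon C7 bears a methyl group and a nitro group, the latter attached through its nitrogen. The other alkene carbon, C6, is a methylene end with two hydrogens. The azide adds across this carbon-carbon double bond. N2-C7 forms between the aryl-bearing nitrogen and the carbon with the two groups, and N1-C6 forms between the open end of the azide and the methylene carbon. In the same step, C7-C6 drops to a single bond and N2-N5 drops to a single bond. The product holds a new five-membered ring made of N2, N5, N1, C6 and C7. In it, N5 and N1 carry no formal charge, N2 has three single bonds, and C7 is a stereocentre with four different substituents.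

This reaction's class has a card (the numbers of one class's reactions, counted together), which rests on 31 reactions of our own computing; each is, as drawn, a 1,3-dipolar cycloaddition of an azide to an alkene; without exception they pair an azide with 1,1-dicyanoethene or a 1,1-disubstituted alkene; the card takes, of each reaction, the path that bonds the substituted carbon of the alkene to the substituted nitrogen of the azide. Electronic energies throughout, at ωB97M-V/def2-TZVP//B3LYP-D3(BJ)/def2-SVP in the gas phase; barriers are measured from the separated molecules. The barriers on the card centre on a median of 17.8 kcal/mol and, for eight of ten, stay between 16.0 kcal/mol and 20.4 kcal/mol. On its own members, one left out at a time, the card's estimate errs by 1.3 kcal/mol on the mean and stays within two kcal/mol for 77% of them. Without this reaction in the count the card's median, its estimate, is 17.8 kcal/mol. The barrier that the calculation finds for this reaction is 17.7 kcal/mol. That lies inside the span of the card's middle eight tenths. Estimate and calculation lie 0.1 kcal/mol apart, the estimate too high; on the mean the card errs by 1.3 kcal/mol, so this miss is the smaller. At the saddle point, for N2-C7 the card's middle eight tenths run from 2.17 Å to 2.32 Å, the card's estimate is 2.21 Å, the calculated length 2.19 Å; for N1-C6 the card's middle eight tenths run from 1.88 Å to 2.10 Å, the card's estimate is 2.02 Å, the calculated length 2.00 Å. N2-C7 is the longer of the two forming bonds in the card's estimate and in the calculation alike.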